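Start with what the drawing shows at the reacting atoms: `C[Si:9](C)(C)[C:6](c1cc(F)cc(F)c1)=[O:8]>>C[Si:9](C)(C)[O:8][C:6]c1cc(F)cc(F)c1`. C6 is a carbonyl carbon, joined by a double bond to O8 and by single bonds to Si9 and to an aryl ring. Si9 carries three methyl groups besides C6, and together they make up a trimethylsilyl group. The aryl ring is a phenyl ring with two fluorine atoms, each meta to the ring carbon attached to C6. O8 is terminal, and its one neighbour is C6. None of the three reacting atoms carries a hydrogen, and no formal charge is drawn on either side. There is one molecule on the left and one on the right, so no partner comes in from outside.

As drawn, from left to right, this step is a 1,2-shift of silicon from carbon to oxygen in an acylsilane.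

Now the bonds, label by label. Si9-C6 breaks. Si9-O8 forms, in the same step. C6-O8 drops to a single bond. The methyl groups remain on Si9, and the aryl ring remains on C6 with both fluorine atoms in place. What is new in the product is the link from silicon to oxygen: O8 now bears Si9 and C6, and Si9 bears O8 and its three methyl groups. C6 now bears two neighbours, O8 and the aryl ring, with no hydrogen and no formal charge, which makes it a carbene carbon as drawn.

In this class one molecule passes through the saddle point; level, geometries and harmonic frequencies: B3LYP-D3(BJ)/def2-SVP, gas phase; both barriers count from the reactant at its lowest located minimum. The energy that vibrations keep at absolute zero, the zero-point energy, differs between starting point and saddle point: that difference is added. A correction of -1.1 kcal/mol leads from 36.1 kcal/mol in electronic energy to 35.0 kcal/mol with zero-point energy. 81 reactions of the class are counted: their median correction is -0.7 kcal/mol, and four of five run from -1.1 kcal/mol to -0.4 kcal/mol. For a further reaction of the class: its electronic barrier less 0.7 kcal/mol, margin 0.4 kcal/mol: enough in at least four of five counted reactions. 36.1 kcal/mol less 0.7 kcal/mol leaves 35.4 kcal/mol; computed: 35.0 kcal/mol; the gap, 0.4 kcal/mol, lies inside the margin.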